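Both reactions start from the same sulfine, `CC(C)/[CH:7]=[S+:3]/[O-:8]`. Its carbon C7 carries an isopropyl group and one hydrogen, and its oxygen O8 stands on sulfur S3. The alkene partner is `[CH2:5]=[CH:6]C1CCC1` in the cyclobutyl member and `[CH2:5]=[CH:6]c1c(F)c(F)c(F)c(F)c1F` in the pentafluorophenyl member. In each alkene, C5 is a methylene end and C6 carries the group that varies. Two bonds form, C7-C5 and O8-C6, and they close a ring of five atoms: C7, S3, O8, C6 and C5. The one change therefore sits directly on a reacting atom, C6, where a new bond to oxygen forms.

What should such a change do? The forecaster reasoned that the group on C6 would decide how well partial charge or radical character at that carbon was accommodated. It thought that a cyclobutyl group could do nothing to spread that character or to lower the empty orbital of the alkene. It reasoned that a pentafluorophenyl ring would spread the character over the ring and would lower that empty orbital. The forecaster argued that the fluorines would also make C6 more attractive to the nucleophilic oxygen O8, which is probably mistaken, since such an electron-poor ring makes the far carbon, C5, the electrophilic end. It expected a clearly lower barrier for the pentafluorophenyl member than for the cyclobutyl member.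

The level is ωB97M-V/def2-TZVP//B3LYP-D3(BJ)/def2-SVP in the gas phase and the energies are given in electronic energy, unless something else is named; a barrier is counted from the separated molecules. On the direction of the effect, the blind forecast that the pentafluorophenyl member would have the lower barrier holds: the barrier in electronic energy above the separated molecules at ωB97M-V/def2-TZVP//B3LYP-D3(BJ)/def2-SVP in the gas phase for the pentafluorophenyl member, 16.4 kcal/mol, is lower than that for the cyclobutyl member, 17.7 kcal/mol. As a difference between the two members, the barrier in electronic energy above the separated molecules at ωB97M-V/def2-TZVP//B3LYP-D3(BJ)/def2-SVP in the gas phase of the pentafluorophenyl member lies 1.3 kcal/mol below that of the cyclobutyl member. The blind forecast of 3.0 kcal/mol for the gap by which the pentafluorophenyl member would lie below the other, both barriers taken in electronic energy above the separated molecules at ωB97M-V/def2-TZVP//B3LYP-D3(BJ)/def2-SVP in the gas phase, came out 1.7 kcal/mol too large, which counts as a hit.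

What do the two transition states look like? Bond orders are Wiberg bond orders in the IAO basis, at B3LYP-D3(BJ)/def2-SVP. Start at C6, where the group sits: the two members are about the same in the mean share of their change in bond order that the two forming bonds have made and the share of its change in bond order that O8-C6 has made, all at the transition state.

What of the methylene end? There, the share of its change in bond order that C7-C5 has made at the transition state of the pentafluorophenyl member, 47%, is larger than that at the transition state of the cyclobutyl member, 40%. Within the fluorinated member, at the transition state of the pentafluorophenyl member, O8-C6 is less advanced than C7-C5.

How evenly do the two forming bonds change? The synchronicity at the transition state of the pentafluorophenyl member, 0.67, is smaller than that at the transition state of the cyclobutyl member, 0.80.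

Where on the path does the saddle point lie? The transition state is early in both members.

Where does the step end, once the ring is closed? The reaction energy in electronic energy between the separate, relaxed molecules of the two sides at ωB97M-V/def2-TZVP//B3LYP-D3(BJ)/def2-SVP in the gas phase for the cyclobutyl member, -39.0 kcal/mol, is lower than that for the pentafluorophenyl member, -34.9 kcal/mol.

And the barriers at the level of the geometries alone? The barrier in electronic energy above the separated molecules at B3LYP-D3(BJ)/def2-SVP in the gas phase for the cyclobutyl member, 6.7 kcal/mol, is higher than that for the pentafluorophenyl member, 3.8 kcal/mol.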